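`F/[C:7]([CH3:2])=[CH:9]/[CH:10]=[CH:11]\C=C\Cl`

A methyl group, C2, stands at one end of the chain of `F/[C:7]([CH3:2])=[CH:9]/[CH:10]=[CH:11]\[CH:4]=[CH:6]\Cl`. It sits on C7, which also bears the fluorine, and C7 is joined by a double bond to C9. From C9 the chain runs through C10, C11 and C4 to C6, the carbon that bears the chlorine. Double bonds C7-C9, C10-C11 and C4-C6 alternate with single bonds along this chain. H2 is one of the three hydrogens of the methyl group, and both paths take it off C2. Both paths also leave the fluorine on C7 and the chlorine on C6. They differ in the carbon that receives H2.

On the one-five hydrogen shift to EZ-triene, drawn as `F/[C:7]([CH3:2])=[CH:9]/[CH:10]=[CH:11]\C=C\Cl>>F[C:7](=[CH2:2])/[CH:9]=[CH:10]\[CH2:11]/C=C/Cl`, H2-C2 breaks and H2-C11 forms. C2-C7 and C9-C10 each rise to a double bond, while C7-C9 and C10-C11 each drop to a single bond. The C4-C6 double bond stays as drawn, and C11 ends as a saturated carbon between C10 and C4. That saturated carbon separates the new diene from the chlorine-bearing double bond.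

On the one-seven hydrogen shift to ZZ-triene, drawn as `F/[C:7]([CH3:2])=[CH:9]/[CH:10]=[CH:11]\[CH:4]=[CH:6]\Cl>>F[C:7](=[CH2:2])/[CH:9]=[CH:10]\[CH:11]=[CH:4]/[CH2:6]Cl`, H2-C2 breaks too, and H2-C6 forms. C2-C7, C9-C10 and C11-C4 each rise to a double bond, while C7-C9, C10-C11 and C4-C6 each drop to a single bond. Every double bond of the chain moves along by one position, and C6 ends as a saturated carbon holding the chlorine. One bond forms and one breaks on each path; the one-five shift rearranges four carbon-carbon bonds and the one-seven shift six.

The forecaster pictured the chain coiling into a helix on the one-seven path. The forecaster thought that the cis geometry along C10-C11 would keep the price of that coil small. The forecaster reasoned that the one-five path would force H2 into a tight bent geometry between C2 and C11. It reasoned that the longer array would spread the bonding change over more atoms. The forecaster expected that the one-seven shift would have the lower barrier. The forecaster guessed a size for the gap as well.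

Unless something else is named, an energy here is an electronic energy at ωB97M-V/def2-TZVP on geometries from B3LYP-D3(BJ)/def2-SVP in the gas phase, and a barrier is counted from the reactant at its lowest located minimum. The blind forecast that the one-seven hydrogen shift to ZZ-triene path would have the lower barrier holds: the barrier in electronic energy above the reactant at its lowest located minimum at ωB97M-V/def2-TZVP//B3LYP-D3(BJ)/def2-SVP in the gas phase on the one-five hydrogen shift to EZ-triene path, 45.3 kcal/mol, is higher than that on the one-seven hydrogen shift to ZZ-triene path, 31.7 kcal/mol. On the size of the difference, the blind forecast of 10.0 kcal/mol for the gap by which the one-seven hydrogen shift to ZZ-triene path would lie below the other, both barriers taken in electronic energy above the reactant at its lowest located minimum at ωB97M-V/def2-TZVP//B3LYP-D3(BJ)/def2-SVP in the gas phase, came out 3.6 kcal/mol too small.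

The next question is how far the new bond to hydrogen has come at each transition state. Bond orders are Wiberg bond orders in the IAO basis, at B3LYP-D3(BJ)/def2-SVP. Taking the forming bond of each path in turn, H2-C11 has made 47% of its change in bond order at the transition state of the one-five hydrogen shift to EZ-triene path, and H2-C6 has made 50% of its change in bond order at the transition state of the one-seven hydrogen shift to ZZ-triene path.

Now the verdict on the two paths. The one-seven hydrogen shift to ZZ-triene path is favoured over the one-five hydrogen shift to EZ-triene path, of the paths computed, and the barrier in electronic energy above the reactant at its lowest located minimum at ωB97M-V/def2-TZVP//B3LYP-D3(BJ)/def2-SVP in the gas phase of the one-seven hydrogen shift to ZZ-triene path lies 13.6 kcal/mol below that of the one-five hydrogen shift to EZ-triene path.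

What, then, sets the two transition states apart? For the second path the breaking and the forming bond can be set against each other: at the transition state of the one-seven hydrogen shift to ZZ-triene path, H2-C2 and H2-C6 are about equally far along. As for the place of the saddle points along the paths, the transition state is central in both paths. Set side by side, the two paths are about the same in the mean share of their change in bond order that the two forming and breaking bonds have made, the share of its change in bond order that H2-C2 has made and the synchronicity, all at the transition state.

The two products differ in how their double bonds lie along the chain. For these products, the reaction energy in electronic energy between the separate, relaxed molecules of the two sides at ωB97M-V/def2-TZVP//B3LYP-D3(BJ)/def2-SVP in the gas phase on the one-seven hydrogen shift to ZZ-triene path, 5.1 kcal/mol, is lower than that on the one-five hydrogen shift to EZ-triene path, 7.9 kcal/mol. The geometries come with barriers of their own: the barrier in electronic energy above the reactant at its lowest located minimum at B3LYP-D3(BJ)/def2-SVP in the gas phase on the one-five hydrogen shift to EZ-triene path, 43.8 kcal/mol, is higher than that on the one-seven hydrogen shift to ZZ-triene path, 25.9 kcal/mol.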